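On seeing `COc1cccc([C:7]([CH2:2][CH2:8][CH:6]=[CH2:5])=[CH2:9])c1>>COc1cccc([C:7](=[CH2:2])[CH2:9][CH2:5][CH:6]=[CH2:8])c1`, the forecaster reasoned that the two sides are one compound, so forward and reverse runs should be mirror images. The step drawn here, read from left to right, is a Cope rearrangement. The molecules on the two sides of this step are the same, though atoms have changed places: the step is degenerate.

Read the drawing along the chain of the reactant: C5 is doubly bonded to C6, C6 is joined to C8, C8 to C2, C2 to C7, and C7 is doubly bonded to C9. The aryl group, a benzene ring with a methoxy group meta to the chain, stands on C7. The aryl ring and its methoxy group take no part in the bonds that change. C5-C9 forms and C8-C2 breaks. C6-C8 and C2-C7 each rise to a double bond, while C5-C6 and C7-C9 each drop to a single bond. Those six carbons make the ring of the transition state, and its shape is a boat: the six atoms lie roughly as in the boat form of cyclohexane, not as in its chair form.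

From there the forecaster expected the transition state to sit at the midpoint of the path, with the forming and breaking bonds equal in length. The forecaster reasoned that the aryl group on C7 could not conjugate with the allyl ends but should stabilise any diradical character at that carbon. It argued that this should pull the structure tighter and trim the barrier of the plain parent diene. The methoxy group was thought to be too remote to count for much. A boat path was expected to cost more than a chair path, through eclipsing along the chain and a poor contact between the central carbons. The forecaster concluded that the boat penalty should add back more than the aryl group took off. Both partial bonds should be identical by symmetry and slightly shorter than in an unsubstituted boat.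

Now to the computed structure. The saddle point carries a single imaginary frequency of 511i cm-1. The path runs in one stage. Take the new bond: the optimised structure has C5-C9 at 2.16 Å at the transition state. The forecast of 2.08 Å for C5-C9 came out 0.08 Å too short, which counts as a hit. That bond finishes as C5-C9 at 1.54 Å at the product end of the path. The bond that breaks starts from C8-C2 at 1.55 Å at the reactant end of the path, and the saddle point has C8-C2 at 2.17 Å at the transition state. The forecast of 2.08 Å for C8-C2 came out 0.09 Å too short, which counts as a hit. C5-C9 at the transition state, 2.16 Å, and C8-C2, 2.17 Å, are about the same. C5-C9 makes up 49% of the stretching of the two forming and breaking bonds in the imaginary mode, and C8-C2 makes up 51% of the stretching of the two forming and breaking bonds in the imaginary mode.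

Next comes the bonding around the ring. The charges are IAO charges and the bond orders are of Wiberg's kind, in the IAO basis, at B3LYP-D3(BJ)/def2-SVP. The partial bonds across the ring show C5-C9 with a bond order of 0.44 at the transition state and C8-C2 with a bond order of 0.43. The three-carbon unit of C5, C6 and C8 has C6-C8 with a bond order of 1.46 and C5-C6 with a bond order of 1.45. The unit of C2, C7 and C9 has C2-C7 with a bond order of 1.42 and C7-C9 with a bond order of 1.40. C5-C9 has covered 44% of the way to its product bond order, and C8-C2 has covered 57% of the way to its product bond order. The two forming and breaking bonds have made 50% of their change in bond order on average. The blind forecast that the transition state would be central holds: this is a central transition state.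

That leaves the energy. Energies are given in electronic energy at ωB97M-V/def2-TZVP//B3LYP-D3(BJ)/def2-SVP in the gas phase and a barrier is counted from the reactant at its lowest located minimum, unless something else is named. Across the step the calculation has a 0.0 kcal/mol reaction energy in electronic energy between the reactant and the product, each at its lowest located minimum at ωB97M-V/def2-TZVP//B3LYP-D3(BJ)/def2-SVP in the gas phase. For the climb to the saddle point it gives a barrier that comes to 44.1 kcal/mol in electronic energy above the reactant at its lowest located minimum at ωB97M-V/def2-TZVP//B3LYP-D3(BJ)/def2-SVP in the gas phase. The blind forecast of 37.0 kcal/mol for the barrier in electronic energy above the reactant at its lowest located minimum at ωB97M-V/def2-TZVP//B3LYP-D3(BJ)/def2-SVP in the gas phase came out 7.1 kcal/mol too low.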